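`CC[B:7](CC)[CH2:9]/[CH:5]=[CH:4]/OC(F)(F)F>>CC[B:7](CC)[C@@H:4](OC(F)(F)F)[CH:5]=[CH2:9]` and `CC[B:7](CC)[CH2:9]/[CH:5]=[CH:4]/C1CC1>>CC[B:7](CC)[C@H:4](C1CC1)[CH:5]=[CH2:9]`

One class holds both reactions shown: taken from left to right as drawn, either one is a 1,3-borotropic shift of an allylboron compound.

The single change between the two structures is the group on C4: a trifluoromethoxy group in the trifluoromethoxy member, a cyclopropyl group in the cyclopropyl member. The trifluoromethoxy member has that group joined to C4 through its oxygen, with three fluorines on the carbon beyond it; the cyclopropyl member has it joined through a carbon of the three-membered ring. For the rest, one account covers both members. Left-hand side: an open chain in which boron B7, carrying two ethyl groups, is bonded to the methylene carbon C9; C9 is bonded to C5, and C5 is double-bonded to C4. Right-hand side: an isomer of that molecule, in which C4 carries B7 and C9 is the methylene end of a vinyl group. The new bond is B7-C4, and B7-C9 is lost. C5-C4 drops to a single bond, and C9-C5 rises to a double bond. The changed group is attached to C4 on both sides, so it stands directly on an atom whose bonds change. On the left-hand side, C4 is an alkene carbon with no bond to boron; on the right-hand side, it bears B7, C5, the changed group and a hydrogen.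

The reaction energies compared come from the single level B3LYP-D3(BJ)/def2-SVP, for the gas phase; the structures of reactants and products were optimised once, at B3LYP-D3(BJ)/def2-SVP, and their harmonic frequencies come from that level too; right-hand side less left-hand side, taken between the reactant and the product, each at its lowest located minimum: that is either member's reaction energy; lower means more negative or less positive, and a lower member is named only where the two differ by more than 1.0 kcal/mol; a molecule's zero-point-corrected energy takes in, beside the electronic energy, the energy that its harmonic vibrations keep at absolute zero.

In electronic energy, 0.5 kcal/mol is computed as the reaction energy of the trifluoromethoxy member, 5.1 kcal/mol as that of the cyclopropyl member: a difference of 4.6 kcal/mol, and the trifluoromethoxy member lies lower.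

In the zero-point-corrected energy the reaction energy of the trifluoromethoxy member is 0.1 kcal/mol and that of the cyclopropyl member 5.2 kcal/mol: a difference of 5.1 kcal/mol, and the trifluoromethoxy member lies lower.

Subtracting the trifluoromethoxy member's reaction energy from the cyclopropyl member's gives the energy of a formal exchange: the cyclopropyl member's reaction forwards, the trifluoromethoxy member's backwards.

The trifluoromethoxy member's reaction energy shifts by -0.4 kcal/mol between electronic energy and the zero-point-corrected energy; the cyclopropyl member's shifts by +0.1 kcal/mol; with its sign, the difference is +4.6 kcal/mol before and +5.1 kcal/mol after the change, 0.5 kcal/mol apart.

For 88 pairs from 89 reactions of the class, signs aside, the median is 0.2 kcal/mol for a reaction energy's shift and 0.4 kcal/mol for a difference's change, and 0.6 kcal/mol bounds the change in eight pairs out of ten; a lower member can be named in electronic energy in 69 pairs: in the zero-point-corrected energy the same member is lower in 69, the other in none, and the call is too close in none; this pair was itself counted.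

Given a further pair from this class, estimate the difference in the zero-point-corrected energy by the one in electronic energy; eight times out of ten the two lie within 0.6 kcal/mol; in 69 of the 69 ranked pairs the lower member stays the same; for a single reaction energy the median shift, 0.2 kcal/mol, is not above the 0.4 kcal/mol by which a difference changes; agreement between the two settings is counted; the accuracy of the harmonic treatment is a separate matter.

This pair: a change of 0.5 kcal/mol in the difference, within the 0.6 kcal/mol that covers eight pairs in ten; in electronic energy as in the zero-point-corrected energy, the lower reaction energy belongs to the trifluoromethoxy member.

How often such an estimate holds was counted on some computed cases of the class; for further cases it may hold less often.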